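`C[C:5](=[O:8])[N:3](c1cccnc1)[Si:2](C)(C)C`

The bonds that have to be made and broken, Si2-O8 and Si2-N3, both end at the silicon atom of `C[C:5](=[O:8])[N:3](c1cccnc1)[Si:2](C)(C)C>>C/[C:5]([O:8][Si:2](C)(C)C)=[N:3]\c1cccnc1`. As drawn, from left to right, this step is a 1,3-shift of a silyl group from nitrogen to oxygen.

What is the reactant? It is an amide of acetic acid with three groups on its nitrogen N3: the carbonyl carbon C5, the silicon atom Si2 and a pyridine ring. No hydrogen stands on N3. The pyridine ring has six ring atoms and is joined to N3 through a ring carbon that has one carbon between it and the ring nitrogen. That ring nitrogen bears no substituent.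

What sits at the other reacting atoms? C5 bears a methyl group and is drawn with a double bond to O8 and a single bond to N3. O8 is bonded to C5 alone. Si2 bears three methyl groups, and N3 is its fourth neighbour. The reacting atoms thus make up an open chain, with O8 at one end, then C5, then N3, and Si2 at the other end.

Which bonds change, and in what way? Si2-N3 breaks and Si2-O8 forms. C5-O8 drops to a single bond, and N3-C5 rises to a double bond.

What is new in the product? O8 now bears Si2 and C5, and N3 bears the pyridine ring and a double bond to C5. As drawn, the pyridine ring and the methyl group on C5 lie on the same side of the N3-C5 double bond, and O8 lies on the other side.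

Gas phase, electronic energies, barriers from the reactant at its lowest located minimum; the geometries come from B3LYP-D3(BJ)/def2-SVP. This step's barrier is 15.6 kcal/mol at B3LYP/def2-SVP and 17.3 kcal/mol at B3LYP-D3(BJ)/def2-SVP: it moves by +1.7 kcal/mol. For that change the class's median is +1.0 kcal/mol over 92 steps computed alike; eight of ten lie between +0.5 kcal/mol and +1.4 kcal/mol; this step lies over the upper end of that span. For a next step of this class computed alike: add the class's median to the barrier at B3LYP/def2-SVP and allow for 0.5 kcal/mol: in eight of ten or more of these steps the sum lay that near the barrier at B3LYP-D3(BJ)/def2-SVP. For this step the sum did not come within the allowance: 16.6 kcal/mol, 0.7 kcal/mol from its barrier at B3LYP-D3(BJ)/def2-SVP; with nothing added the two barriers lie 1.7 kcal/mol apart; this step is itself among the 92 steps counted.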